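I start at the reactant end, with the step as drawn: `[CH:9]#[N+:4][NH-:6].O=[N+]([O-])c1ccc([C:8]#[CH:7])cc1>>O=[N+]([O-])c1ccc(-[c:8]2[nH:6][n:4][cH:9][cH:7]2)cc1`.

The step drawn here, read from left to right, is a 1,3-dipolar cycloaddition of a nitrile imine to an alkyne.

Now I read the left side. One partner, `[CH:9]#[N+:4][NH-:6]`, is a chain of three heavy atoms: C9, N4, N6. C9 carries one hydrogen and stands in a triple bond to N4. N4 carries the formal plus charge. N6 carries the formal minus charge and one hydrogen. The other partner, `[CH:7]#[C:8]c1ccc([N+](=O)[O-])cc1`, is an alkyne. C7 is its terminal carbon and carries a hydrogen. C8 carries the benzene ring, and the nitro group stands para on that ring.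

Now the right side. The product holds a five-membered ring. I walk round it: C8, N6, N4, C9, C7, and back to C8. So two bonds form, C9-C7 and N6-C8. The two ends of the chain are joined to the two ends of the alkyne. N6 keeps its hydrogen and C8 keeps the benzene ring, so that ring stands next to N6 in the product. C9-N4 and C7-C8 are triple bonds on the left, and both stand in the ring on the right. The nitro group is drawn alike on both sides.

That settles the connections. The energy and the timing are still open. I fix my terms now. Barriers are counted from the complex of the two partners; unless something else is named they are given in electronic energy, in the gas phase, at B3LYP-D3(BJ)/def2-SVP. By bond order is meant the Wiberg bond order in the IAO basis, by charge the IAO charge.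

The atoms to watch are C9 and C7, then N6 and C8. 1% into the stretch of the path in which the bonds change, the electronic energy at B3LYP-D3(BJ)/def2-SVP in the gas phase stands at 6.8 kcal/mol above the complex of the two partners; C9-C7 is 2.55 Å long (bond order 0.09), N6-C8 is 2.70 Å long (0.06).

Where does the transition state lie? The transition state comes at 18% of the stretch of the path in which the bonds change. Judged by how far the bond changes have come, the transition state is early.

How high is it? The calculation gives a barrier of 9.5 kcal/mol in electronic energy above the complex of the two partners at B3LYP-D3(BJ)/def2-SVP in the gas phase. Beside that figure stands a barrier of 11.4 kcal/mol in electronic energy above the complex of the two partners at ωB97M-V/def2-TZVP//B3LYP-D3(BJ)/def2-SVP in the gas phase.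

I commit to that and move on. The path has a single stage.

Do C9-C7 and N6-C8 change together or one after the other? Along the path N6-C8 lags behind C9-C7. I pin that down bond by bond. C9-C7 is half changed at 41% of the stretch of the path in which the bonds change. N6-C8 is half changed at 61% of that stretch.

I take C9-C7 and N6-C8 once more. 75% into the stretch of the path in which the bonds change, the electronic energy at B3LYP-D3(BJ)/def2-SVP in the gas phase stands at 51.8 kcal/mol below the complex of the two partners; C9-C7 is 1.48 Å long (bond order 1.14), N6-C8 is 1.89 Å long (0.81). At 75% of that stretch the path is not yet at its end: the energy there lies 53.4 kcal/mol above the minimum at the product end of the path. For the whole step I get a reaction energy in electronic energy between the minima at the two ends of the path at B3LYP-D3(BJ)/def2-SVP in the gas phase that comes to -105.2 kcal/mol.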